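Groups on and next to the reacting atoms, straight from the drawing: `C[B:1](C)[CH2:2]/[CH:8]=[CH:7]/C1CCC1>>C[B:1](C)[C@@H:7](C1CCC1)[CH:8]=[CH2:2]`. As drawn, from left to right, this step is a 1,3-borotropic shift of an allylboron compound.

Notes for later, reactant side. B1 carries two methyl groups and the methylene carbon C2, which makes three carbon neighbours on boron and no formal charge anywhere. C2 bears two hydrogens and is joined to C8. C8 bears one hydrogen and is double-bonded to C7. C7 bears one hydrogen and the cyclobutyl group. The double bond is drawn trans, with C2 and the ring on opposite sides of C8-C7. That ring is a saturated carbocycle of four carbons, attached through one ring carbon. So the reacting part is a chain of three carbons, C2, C8 and C7, with boron on one end and the ring on the other.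

Now the changes, two bonds at boron and two in the chain. B1-C7 forms and B1-C2 breaks, so boron ends up on the carbon that carries the ring. In the same step C2-C8 rises to a double bond and C8-C7 drops to a single bond. Both methyl groups stay on B1, the ring stays on C7, and every hydrogen stays on its carbon, so reactant and product are isomers.

New in the product: a terminal vinyl group, C8 double-bonded to the methylene end C2, and a stereocentre at C7, which now bears boron, hydrogen, the ring and that vinyl group, drawn as one defined configuration.

On geometries from B3LYP-D3(BJ)/def2-SVP throughout: electronic energies in the gas phase, with barriers from the reactant at its lowest located minimum. At M06-2X/def2-TZVP this step's barrier is 11.1 kcal/mol, at ωB97M-V/def2-TZVP 12.3 kcal/mol: a move by +1.2 kcal/mol. For that change the class's median is +1.5 kcal/mol over 131 steps computed alike; eight of ten lie between +1.2 kcal/mol and +1.8 kcal/mol; this step lies at the lower edge of that span. A next step of this class computed alike: its barrier at M06-2X/def2-TZVP plus the class's median, give or take 0.3 kcal/mol, is what to expect at ωB97M-V/def2-TZVP: it held in eight of ten or more of these steps. This step's own sum, 12.6 kcal/mol, misses its barrier at ωB97M-V/def2-TZVP by 0.3 kcal/mol: within the allowance; with nothing added the two barriers lie 1.2 kcal/mol apart; this step is itself among the 131 steps counted.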